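`C/[N:1]=[N+:6](\C)[N-:2]C(=O)C(F)(F)F.c1cncc([C:7]#[CH:9])c1>>C[N:1]1[N:6](C)[N:2](C(=O)C(F)(F)F)[C:7](c2cccnc2)=[CH:9]1`

`C/[N:1]=[N+:6](\C)[N-:2]C(=O)C(F)(F)F.COC[C:7]#[CH:9]>>COC[C:7]1=[CH:9][N:1](C)[N:6](C)[N:2]1C(=O)C(F)(F)F`

Each of the two reactions drawn here, read from left to right, is a 1,3-dipolar cycloaddition of an azimine to an alkyne.

The single change between the two structures is the group on C7. The 3-pyridyl member carries there a pyridine ring, joined through a ring carbon that is separated from the ring nitrogen by one carbon atom; the methoxymethyl member carries a methylene carbon that bears a methoxy group. The azimine is the same molecule in both reactions, a chain of three nitrogens. N1 bears a methyl group and is double-bonded to N6. N6 bears another methyl group and a formal positive charge. N2, single-bonded to N6, bears a formal negative charge and a trifluoroacetyl group, attached through its carbonyl carbon. Each alkyne is terminal, with a hydrogen on C9.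

Two bonds form in each reaction, N1-C9 and N2-C7, and no bond is drawn as breaking. N1-N6 drops to a single bond. C9-C7, triple in the alkyne, is a double bond in the product. The changed group thus sits directly on an atom that gains a bond. Each product is a five-membered ring of three nitrogens and two carbons, closed through N1, N6, N2, C7 and C9, and it is drawn with no formal charges.

Which barrier is the lower is said only for gaps over 1.0 kcal/mol; both kinds of energy rest on the geometries computed at B3LYP-D3(BJ)/def2-SVP, and the harmonic frequencies are computed there too; the zero of both barriers is the separated molecules; every barrier below is computed at B3LYP-D3(BJ)/def2-SVP in the gas phase; a free energy here means 298.15 K and an ideal gas at 1 atm for every molecule; at the saddle point the two molecules move as one: of two molecules' translation and rotation only one molecule's is left, and the free energy counts that loss where the electronic energy does not.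

The 3-pyridyl member's barrier stands at 4.9 kcal/mol and the methoxymethyl member's at 3.5 kcal/mol in electronic energy; the methoxymethyl member's is the lower by 1.4 kcal/mol.

In free energy one finds a barrier of 19.4 kcal/mol for the 3-pyridyl member and of 18.0 kcal/mol for the methoxymethyl member, a gap of 1.4 kcal/mol with the methoxymethyl member as the lower.

Going from electronic energy to free energy, the barrier of the 3-pyridyl member moves by +14.5 kcal/mol, that of the methoxymethyl member by +14.5 kcal/mol: taken as the methoxymethyl member's barrier less the 3-pyridyl member's, the gap is -1.4 kcal/mol before the change and after, the same to the tenth.

Over 532 counted pairs, made of 359 reactions of this class, a gap moves by 0.5 kcal/mol in the median where a barrier moves by 13.1 kcal/mol (sizes alone), and by 1.0 kcal/mol or less in eight pairs of ten; the order that is called in electronic energy, in 355 pairs, stands in free energy in 315, is turned round in 1 and is too close to call in 39; the count takes in this pair too.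

Where a further pair of the class comes in, the gap in free energy is estimated as the gap in electronic energy, plus or minus 1.0 kcal/mol in eight cases of ten; a barrier by itself moves by 13.1 kcal/mol in the median, at least twice as far as a gap (0.5 kcal/mol); what is counted is what the change of the kind of energy does to a pair's gap, not the error of the harmonic treatment.

This pair's gap moves by 0.0 kcal/mol, within the allowance of 1.0 kcal/mol; the pair's order holds: the methoxymethyl member has the lower barrier in electronic energy and in free energy.

How often such an estimate holds was counted on some computed cases of the class; for further cases it may hold less often.

Outside that comparison, on the same geometries, the more reliable ωB97M-V/def2-TZVP gives electronic barriers of 12.8 kcal/mol for the 3-pyridyl member and 10.1 kcal/mol for the methoxymethyl member.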